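Take the reaction as drawn and start with what sits around its reacting atoms: `O=[c:8]1[o:9][c:5](-c2cccc(-c3cccnc3)c2)[n:4][s:3]1>>O=[C:8]=[O:9].c1cncc(-c2cccc([C:5]#[N+:4][S-:3])c2)c1`. What do you see on the left? A five-membered ring of sulfur, nitrogen, carbon, oxygen and a second carbon. Go round it by label: S3 is bonded to N4, N4 to C5, C5 to O9, O9 to C8, and C8 back to S3. What sits on C8? A carbonyl oxygen outside the ring, and C8 has O9 and S3 as its two ring neighbours. What sits on C5? The one other substituent of the ring: a phenyl ring, which in turn carries a pyridine ring at a meta position. N4, S3 and O9 carry no group at all, and the five-membered ring holds no hydrogen.

Now look at the right-hand side, where you find two molecules. One is carbon dioxide, built from C8, O9 and the carbonyl oxygen. The other keeps the phenyl ring on C5 and holds the chain of C5, N4 and S3, with a formal positive charge on N4 and a formal negative charge on S3.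

Which bonds must go? C8 and O9 are tied to the rest of the ring by exactly two bonds, C5-O9 and S3-C8, and both break. What becomes of the atoms that stay? C8-O9 rises to a double bond, and C8 ends up with two double bonds to oxygen. C5-N4 is drawn as a triple bond in the product. C5 keeps two neighbours, N4 and the phenyl ring, and S3 keeps one, N4. No bond in the phenyl ring or the pyridine ring forms or breaks. How high is the pass from the ring to these two molecules?

Each number in a solvent rests on single points at the gas-phase geometries, in electronic energy at B3LYP-D3(BJ)/def2-SVP, and is set against the gas phase; the barrier is counted from the minimum at the reactant end of the path; up to 0.5 kcal/mol counts as about the same. For this step the calculation gives a barrier of 34.2 kcal/mol in the gas phase. For acetonitrile, the conductor-like model lowers the barrier by 1.1 kcal/mol; SMD lowers it by 1.5 kcal/mol. For toluene, the conductor-like model lowers the barrier by 0.5 kcal/mol; SMD lowers it by 0.8 kcal/mol: the first counts as about the same as in the gas phase. Acetonitrile leaves the barrier 0.6 kcal/mol below where toluene leaves it, both in the conductor-like model. Charges are IAO charges. The labelled atoms are the ring atoms S3, N4, C5, C8 and O9 as drawn: C5-O9 and S3-C8 break, while C5-N4 and C8-O9 gain bond order. At the transition state the labelled atoms bear 0.20 e less charge, signs aside, than at the reactant end of the path. Take 100 steps computed alike whose labelled atoms bear over 0.10 e less charge, signs aside, at the transition state: acetonitrile in the conductor-like model lowers the barrier in 31 of them, leaves it about the same in 35 and raises it in 34; this step is among the 31 with the lower barrier; in SMD acetonitrile lowers this step's barrier. This step's gas-phase barrier is better taken from ωB97M-V/def2-TZVP, which on the same geometries gives 42.0 kcal/mol.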